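How high is the barrier of this step, and how far does the number differ from one level of theory to another?

Let us begin with the bonds that have to be made and broken, which you can read off the step as drawn, `C[C:7](C)=[CH:3]O.C=[C:9](C)[NH:4]N>>C=[C:9](C)[C:7](C)(C)[C@H:3](O)[NH:4]N`. C9-C7 forms and N4-C3 forms, N4-C9 breaks, and C7-C3 drops to a single bond. On one partner, C3 carries the hydroxyl group and C7 carries two methyl groups. On the other, C9 carries a methylene end, a methyl group and N4, which is joined to a second nitrogen. So N4, with that nitrogen attached, moves from C9 to C3, and C9 ends up on C7. At the saddle point these reacting atoms, C9, C7, C3 and N4, form a ring of four atoms.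

That saddle point and the minima on both sides were optimised at B3LYP-D3(BJ)/def2-SVP, and every other level here is a single point on those geometries. Two questions are open. What barrier belongs to the geometry's own level? What do the other levels give for this one saddle point?

What follows is electronic energy at B3LYP-D3(BJ)/def2-SVP in the gas phase wherever nothing else is named, with each barrier counted from the separated molecules. The step itself has a barrier in electronic energy above the separated molecules at B3LYP-D3(BJ)/def2-SVP in the gas phase that comes to 59.4 kcal/mol. The next single point gives a barrier in electronic energy above the separated molecules at B3LYP/def2-SVP//B3LYP-D3(BJ)/def2-SVP in the gas phase that comes to 69.7 kcal/mol. The remaining single point brings a barrier in electronic energy above the separated molecules at M06-2X/def2-TZVP//B3LYP-D3(BJ)/def2-SVP in the gas phase that comes to 63.8 kcal/mol.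

Now for the shifts, in the same order. What does the dispersion term do at this saddle point? At B3LYP-D3(BJ)/def2-SVP, in electronic energy, the D3(BJ) dispersion term lowers the barrier, counted from the separated molecules, by 10.4 kcal/mol. And what separates the remaining level from the geometry's own? Going from B3LYP-D3(BJ)/def2-SVP to M06-2X/def2-TZVP//B3LYP-D3(BJ)/def2-SVP, in electronic energy in the gas phase, raises the barrier, counted from the separated molecules, by 4.5 kcal/mol.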